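The bonds to be made and broken are named by the labels of the drawn reaction, `[CH:7]#[N+:6][CH2-:5].CC[C:3](C(F)F)=[O:8]>>CC[C@:3]1(C(F)F)[CH:7]=[N:6][CH2:5][O:8]1`. As drawn, from left to right, this step is a 1,3-dipolar cycloaddition of a nitrile ylide to a carbonyl group. Two bonds form: C7-C3 and C5-O8. C3-O8 drops to a single bond, and no drawn bond is lost outright. The nitrile ylide `[CH:7]#[N+:6][CH2-:5]` is a chain of three heavy atoms: C7, which bears one hydrogen, is triply bonded to N6, and N6 carries a formal positive charge and is singly bonded to C5, a methylene end with a formal negative charge. The other reactant, `CC[C:3](=[O:8])C(F)F`, is a ketone whose carbonyl carbon C3 is double-bonded to O8 and bears an ethyl group and a difluoromethyl group. The product `CC[C@:3]1(C(F)F)[CH:7]=[N:6][CH2:5][O:8]1` is a neutral five-membered ring made up of C3, C7, N6, C5 and O8, with one oxygen and one nitrogen among its members. In that ring, C7 and N6 are joined by a double bond, where the ylide has a triple bond. C3 carries four different groups: O8, C7, the ethyl group and the difluoromethyl group, and the product is drawn with one defined configuration at that centre. Reaction energies are differences between the separate, relaxed molecules of the two sides; all energies are electronic energies in the gas phase; both levels are run on one set of geometries, from B3LYP-D3(BJ)/def2-SVP. The reaction energy of this step is -56.2 kcal/mol at B3LYP-D3(BJ)/def2-SVP, -51.2 kcal/mol at B3LYP-D3(BJ)/def2-TZVP, a shift of +5.0 kcal/mol. In this class, with 51 steps counted, the median shift is +4.8 kcal/mol, with eight of ten between +3.8 kcal/mol and +7.0 kcal/mol; this step is among those counted and lies inside that span. For a further step of this class, the estimate of the reaction energy at B3LYP-D3(BJ)/def2-TZVP is the value at B3LYP-D3(BJ)/def2-SVP plus 4.8 kcal/mol, usually to within 2.2 kcal/mol, that span's farthest reach from its median; the margin tells how well the one level can stand in for the other in this class, not how accurate either is. Worked on this step, -56.2 kcal/mol plus 4.8 kcal/mol makes -51.4 kcal/mol; the calculation at B3LYP-D3(BJ)/def2-TZVP has -51.2 kcal/mol, 0.2 kcal/mol away, inside the margin.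

How often such an estimate holds was counted on some computed cases of the class; for further cases it may hold less often.

B3LYP-D3(BJ)/def2-TZVP puts this step's reaction energy too high: on the same geometries ωB97M-V/def2-TZVP gives -62.0 kcal/mol.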